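The bonds to be made and broken can be read from the reaction as drawn: `[F:7][C:6][F:8].CC[C:5]#[C:4]c1ccc(F)cc1>>CC[C:5]1=[C:4](c2ccc(F)cc2)[C@@:6]1([F:7])[F:8]`. As drawn, from left to right, this step is an addition of a singlet carbene to an alkyne (a cyclopropene forms).

Two bonds have to be made, C6-C5 and C6-C4, and both end at C6. The drawing breaks no bond outright: C5-C4 is triple on the left and double on the right. The left side holds two molecules. One is difluorocarbene, in which C6 is bonded to F7 and F8 and to no other atom. The other is an alkyne, whose carbon C5 bears an ethyl group and whose carbon C4 bears a benzene ring with a fluorine atom para to the point of attachment. The right side holds one molecule, a cyclopropene, whose three-membered ring consists of C4, C5 and C6. The double bond of that ring lies between the two former alkyne carbons, and C6 is the ring carbon that carries both F7 and F8. None of the three ring carbons bears hydrogen. C6 has two neighbours on the left and four on the right. C4 and C5 each have two neighbours on the left and three on the right.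

One set of geometries, optimised at B3LYP-D3(BJ)/def2-SVP, serves both levels; electronic energies in the gas phase are used throughout; reaction energies are differences between the separate, relaxed molecules of the two sides. For this step the calculation gives a reaction energy of -53.3 kcal/mol at B3LYP/def2-SVP and of -57.8 kcal/mol at B3LYP-D3(BJ)/def2-SVP: a shift of -4.5 kcal/mol. Over 239 counted steps of this class, the shift has its median at -4.7 kcal/mol; -7.8 kcal/mol to -3.3 kcal/mol holds eight of ten; this step is among those counted and lies inside that span. Given a further step of the class, the estimate of the reaction energy at B3LYP-D3(BJ)/def2-SVP is the value at B3LYP/def2-SVP less 4.7 kcal/mol; the margin is 3.1 kcal/mol, that span's farthest reach from its median; such a margin covers the move from one level to the other and says nothing of the error left at the second. Applied to this step, the rule turns -53.3 kcal/mol into -58.0 kcal/mol (less 4.7 kcal/mol); the value computed at B3LYP-D3(BJ)/def2-SVP is -57.8 kcal/mol, a gap of 0.2 kcal/mol, inside the margin.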